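`C[C:5](=N)[CH3:3].C[NH:1]N`

The bonds of this step change in a ring of four atoms at the saddle point, N1, H1, C3 and C5, in the reaction `C[C:5](=N)[CH3:3].C[NH:1]N>>[H]/N=[C:5](/C)[N:1](C)N.[CH4:3]`. In this step a carbon-hydrogen bond forms, a carbon-nitrogen bond forms, a carbon-carbon bond breaks and a hydrogen-nitrogen bond breaks; the steps of its class, steps that start from two molecules, taken from a public data set and computed anew, all share this pattern of bonds between the same elements. Of a structure only the changing bonds, and which of them have an atom in common, decide on membership; 10 non-hydrogen atoms is the largest member's size.

What are the two molecules? One is the imine `C[C:5]([CH3:3])=N`, and neither it nor its partner carries a formal charge. Its carbon C5 has a double bond to a nitrogen that bears one hydrogen, and it also bears two methyl groups. C3 is the carbon of one of these methyl groups, with three hydrogens of its own. The other molecule is methylhydrazine, `C[NH:1]N`. Its nitrogen N1 bears a methyl group, an amino group and the hydrogen H1.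

Which bonds are lost? Two bonds break, one in each molecule: N1-H1 in methylhydrazine and C3-C5 in the imine. The break at C3-C5 detaches a methyl group from the imine carbon.

Which bonds are new? Two bonds form, and each of them joins an atom of one molecule to an atom of the other. N1-C5 forms between the hydrazine nitrogen and the imine carbon. H1-C3 forms between the hydrogen and the methyl carbon.

What comes out? C3 leaves as methane, `[CH4:3]`, with H1 as its fourth hydrogen. The other product is `[H]/N=[C:5](/C)[N:1](C)N`, whose new bond is N1-C5: C5 now bears N1 where it bore C3, and N1 now bears C5 where it bore H1.

In this class two molecules meet at the saddle point; level, geometries and harmonic frequencies: B3LYP-D3(BJ)/def2-SVP; ideal gases, 298.15 K, 1 atm each; barriers count from the separated molecules. A Gibbs free energy of activation adds to the electronic barrier the changes in zero-point energy, thermal enthalpy and, times minus the temperature, entropy. For this step the calculation gives 66.7 kcal/mol in electronic energy and 77.3 kcal/mol in free energy: its correction is +10.6 kcal/mol. By itself the entropy term is +12.7 kcal/mol: two molecules that moved freely are one unit at the saddle point, and that motion is now vibration. 88 steps counted for the class: a median correction of +9.7 kcal/mol, four in five between +8.3 kcal/mol and +11.2 kcal/mol; this step's correction lies inside that range. A margin of 1.5 kcal/mol around the electronic barrier plus 9.7 kcal/mol took in at least four in five of these steps: keep it for a further step. Checked on this step itself: 76.4 kcal/mol from the rule, 77.3 kcal/mol from the calculation, a distance of 0.9 kcal/mol, inside the margin.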